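Notes to self on this step. What the forecaster had in front of it: the two structures, the bonds that change, the level, the medium and the question. What it did not have: any number from the calculation. So start where it started, with the drawing.

`CS(=O)(=O)[C:9]([CH:4]=[CH2:8])=[CH2:5].O=C1NC(=O)[CH:2]=[CH:3]1>>CS(=O)(=O)[C:9]1=[CH:4][CH2:8][C@H:3]2C(=O)NC(=O)[C@H:2]2[CH2:5]1`

The step drawn here, read from left to right, is a Diels-Alder reaction. Partner A is `[CH2:8]=[CH:4][C:9](=[CH2:5])S(C)(=O)=O`, which bears C4, C5, C8 and C9, and partner B is `O=C1[CH:3]=[CH:2]C(=O)N1`, which bears C2 and C3.

Reading the drawing: partner A is an open chain of four carbons, running C8, C4, C9, C5, with double bonds at C8-C4 and C9-C5. The methylsulfonyl group hangs on C9, an inner carbon of that chain. One end of the chain is C5, joined directly to the substituted C9. The other end is C8, joined to C4, which carries only hydrogen. Partner B is a five-membered ring made of a nitrogen with its hydrogen, two carbonyl groups and the double bond C3-C2 between them. Two bonds form, C8-C3 and C5-C2. They close a six-membered ring that shares C3 and C2 with the five-membered ring. C8-C4, C9-C5 and C3-C2 each drop to a single bond, and C4-C9 rises to a double bond. In the product the sulfonyl group still sits on C9.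

Now the forecast, from those structures alone. The forecaster reasoned that the sulfonyl group would deactivate partner A toward the electron-poor partner B. It reasoned that the matching of the two should be weak, and it expected the barrier to suffer for that.

Next, the two new bonds. The forecaster inferred that any difference between them would come from partner A alone, since it pictured partner B as symmetric. It reasoned that the sulfonyl group would pull density from C5 and that C5-C2 should lag. It argued that C8 would be the more nucleophilic end and that C8-C3 should be the more advanced bond. The difference was expected to stay moderate, with a shorter C8-C3 and a longer C5-C2 at the transition state. The forecaster concluded that the transition state would be early, since the forming bonds would still be distant from their final lengths and the partners well separated.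

Now the calculation. Start with the energies: unless something else is named, barriers are counted from the separated molecules and given in electronic energy, in the gas phase, at ωB97M-V/def2-TZVP//B3LYP-D3(BJ)/def2-SVP. Across the whole step stands a reaction energy that comes to -54.8 kcal/mol between the separate, relaxed molecules of the two sides, in electronic energy at ωB97M-V/def2-TZVP//B3LYP-D3(BJ)/def2-SVP in the gas phase. The optimised saddle point gives a barrier that comes to 11.5 kcal/mol above the separated molecules, in electronic energy at ωB97M-V/def2-TZVP//B3LYP-D3(BJ)/def2-SVP in the gas phase. The blind forecast of 19.0 kcal/mol for the barrier in electronic energy above the separated molecules at ωB97M-V/def2-TZVP//B3LYP-D3(BJ)/def2-SVP in the gas phase proved 7.5 kcal/mol too high.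

Turning to the frontier orbitals of the two partners, the calculation has the HOMO of partner A at -7.2 eV at B3LYP-D3(BJ)/def2-SVP and the LUMO of partner B at -2.9 eV at B3LYP-D3(BJ)/def2-SVP. The gap from the HOMO of partner A to the LUMO of partner B at B3LYP-D3(BJ)/def2-SVP, 4.4 eV, is smaller than the gap from the HOMO of partner B to the LUMO of partner A at B3LYP-D3(BJ)/def2-SVP, 5.9 eV.

What does the saddle point look like? The reacting atoms there form a ring of six atoms, and the shape is endo. The structure has a single imaginary frequency of 445i cm-1. Of the stretching of the two forming bonds in the imaginary mode, C8-C3 makes up 51%.

Now each new bond in turn. The optimised structure has a C8-C3 distance of 2.26 Å at the transition state. The forecast of 2.20 Å for C8-C3 proved 0.06 Å too short, which counts as a hit. Across the forming ring the computed geometry has a C5-C2 distance of 2.27 Å. The forecast of 2.35 Å for C5-C2 proved 0.08 Å too long, which counts as a hit. For scale, the path ends with a C8-C3 distance of 1.54 Å at the product end of the path and a C5-C2 distance of 1.55 Å.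

Bond orders next: by bond order is meant the Wiberg bond order in the IAO basis, by charge the IAO charge, at B3LYP-D3(BJ)/def2-SVP. How far have the new bonds come? Back at the saddle point, the calculation shows a bond order of 0.33 for C8-C3 at the transition state and a bond order of 0.33 for C5-C2. Inside partner A there are a bond order of 1.34 for C4-C9, a bond order of 1.52 for C8-C4 and a bond order of 1.50 for C9-C5. Inside partner B there is a bond order of 1.47 for C3-C2.

And the course of the path? The path has a single stage, and along the path C8-C3 and C5-C2 change together. At the transition state, C8-C3 and C5-C2 are about equally far along. C8-C3 stands at 34% of its change in bond order at the transition state, and C5-C2 stands at 33% of its change in bond order. The two forming bonds have made 34% of their change in bond order on average. On where the saddle point lies along the path: the blind forecast that the transition state would be early holds: the transition state is early.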